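Which bonds, named by their atom labels, have to be made or changed in `O=[N+]([O-])c1cccc(/[C:2]([CH:3]=[CH2:7])=[CH:1]/[CH:9]=[C:6]=O)c1>>O=[N+]([O-])c1cccc([C:2]2=[CH:3][CH2:7][C:6](=O)[CH:9]=[CH:1]2)c1`? C6-C7 forms as the one new bond. C6-C9 drops to a single bond, C1-C2 drops to a single bond, and C3-C7 drops to a single bond. C9-C1 rises to a double bond, and C2-C3 rises to a double bond.

The step drawn here, read from left to right, is a six-electron ring closure of a dienylketene to a cyclohexa-2,4-dienone.

On the left stands an open-chain ketene. C6 is its ketene carbon, doubly bonded to its oxygen and to C9, and it carries no hydrogen. C9 and C1 each carry one hydrogen and link the ketene unit to C2. C2 is the branching carbon of the chain: besides C1 it holds a vinyl group, made up of C3 and C7, and a phenyl ring with a nitro group in the meta position. C3 carries one hydrogen. C7 is the terminal methylene carbon of the vinyl group, with two hydrogens.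

On the right stands a cyclic ketone with an aryl substituent. Its ring has six carbon atoms, all of them from the open chain. C6 is the carbonyl carbon of this ketone, flanked by C7 and C9. C7 is the methylene carbon of the ring. The aryl group stands on C2, the ring atom opposite C6.

Reaction energies are differences between the minima at the two ends of the path; the energies are electronic, in the gas phase; only the level of the energy changes: the geometries are those of B3LYP-D3(BJ)/def2-SVP.

This step's reaction energy reads -26.1 kcal/mol at M06-2X/def2-TZVP and -28.2 kcal/mol at ωB97M-V/def2-TZVP, a shift of -2.1 kcal/mol.

For this class (67 counted steps), the median shift is -2.0 kcal/mol and eight of ten fall between -2.4 kcal/mol and -1.8 kcal/mol; among those counted, this step lies inside that span.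

For a further step in this class, take 2.0 kcal/mol off its reaction energy at M06-2X/def2-TZVP to estimate the one at ωB97M-V/def2-TZVP, usually to within 0.4 kcal/mol, that span's farthest reach from its median; the margin tells how well the one level can stand in for the other in this class, not how accurate either is.

On this step: -26.1 kcal/mol less 2.0 kcal/mol gives -28.1 kcal/mol, where ωB97M-V/def2-TZVP gives -28.2 kcal/mol; the difference, 0.1 kcal/mol, is inside the margin.

How often such an estimate holds was counted on some computed cases of the class; for further cases it may hold less often.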